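`[c:10]1([O:4]C)ccc(Cl)[cH:8][c:1]1-[c:5]1[nH:9]c(c[c:7]1C(N)=[O:2])-c1ccnc(n1)N`

The part that moves is the single bond C1-C5, which joins a benzene ring to a pyrrole ring in `[c:10]1([O:4]C)ccc(Cl)[cH:8][c:1]1-[c:5]1[nH:9]c(c[c:7]1C(N)=[O:2])-c1ccnc(n1)N`. The motion is the passage of two linked aromatic rings through one plane. The benzene ring, attached through C1, carries chlorine on the ring carbon bonded to C8. The pyrrole ring, attached through C5, carries an aminopyrimidine ring on the carbon bonded to N9. Next to the axis, C7 bears an acyl carbon, N9 bears a hydrogen, C10 bears a methoxy group and C8 bears a hydrogen. Behind geometries and energies stands the neural network potential OrbMol v2. The acyl carbon belongs to a primary amide whose oxygen is O2, and O4 is the oxygen bonded to C10. H9 and H8 are the hydrogens on N9 and C8.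

The drawing leaves several questions open. How far from one plane do the rings stand at each point of the path? Which atoms face each other during the passage, and how near do they come? Does the axis itself change in length, or the angle beside it? What does the passage cost, and where does the end lie against the start?

The shape comes first. In the starting form the twist about C1-C5 is about 35°, at the top of the barrier 2°, in the final form about 40°. At the top of the barrier the torsion angle C10-C1-C5-C7 comes to -178°. At the top of the barrier C10 faces N9 and C8 faces C7. A second flat form, C10 beside C7, was left out. Where C10 passes N9, the nearest approach is O4···H9 at 1.90 Å. Where C8 passes C7, the nearest approach is H8···O2 at 2.05 Å. The potential was trained to match ωB97M-V with def2-TZVPD. C1-C5 is 1.47 Å in the starting form, 1.48 Å at the top of the barrier and 1.47 Å in the final form. The angle C1-C5-N9 reads 121° at the top of the barrier, against 122° in the starting form and 121° in the final form.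

The energies come next, taken along this same path. Gas-phase electronic energy is meant, counted from the first minimum, save where noted. The passage requires a climb of 1.5 kcal/mol in electronic energy to the saddle point, and the calculation gives 2.6 kcal/mol as the free energy of activation at 298 K (low modes treated after Grimme). The path was followed from a single starting conformer. The end lies at 0.0 kcal/mol in electronic energy against the start, which counts as level. In free energy at 298 K the end lies at 0.1 kcal/mol against the start.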